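`COc1cccc(-c2ccc(-[c:5]3[n:8][s:6][c:9](=O)[o:2]3)o2)c1`

Both starting materials carry the same five-membered ring with a carbonyl group in it. Its atoms are C5, N8, S6, C9 and O2; the furan sits on C5 and the carbonyl oxygen on C9. The two compounds, `COc1cccc(-c2ccc(-[c:5]3[n:8][s:6][c:9](=O)[o:2]3)o2)c1` and `O=[c:9]1[o:2][c:5](-c2ccc(-c3cc(F)cc(F)c3)o2)[n:8][s:6]1`, differ only on the phenyl ring at the far end of that furan, which has one methoxy group in the 3-methoxyphenyl member and two fluorines in the 3,5-difluorophenyl member. Neither group sits on a reacting atom or next to one: the phenyl ring and the furan stand between them and C5. In the step both C5-O2 and S6-C9 break and carbon dioxide leaves, as in `COc1cccc(-c2ccc(-[c:5]3[n:8][s:6][c:9](=O)[o:2]3)o2)c1>>COc1cccc(-c2ccc([C:5]#[N+:8][S-:6])o2)c1.O=[C:9]=[O:2]`. The atoms C5, N8 and S6 remain on the furan.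

The forecaster reasoned that density pushed into C5 through the furan should lower the barrier a little, and that density pulled away should raise it a little. The forecaster reasoned that a methoxy group in that position could not reach the connecting carbon with its lone pair. The forecaster thought the two fluorines should pull harder, and it judged the 3,5-difluorophenyl group the more electron-poor aryl. The forecaster reasoned that the extra ring should heavily damp any such effect. The forecaster concluded that the two barriers should come out about the same, with the 3-methoxyphenyl member nominally the lower.

Energies are given in electronic energy at ωB97M-V/def2-TZVP//B3LYP-D3(BJ)/def2-SVP in the gas phase, unless something else is named, and a barrier is counted from the reactant at its lowest located minimum. As to the two barriers themselves, the blind forecast that the two barriers would come out about the same does not hold: the barrier in electronic energy above the reactant at its lowest located minimum at ωB97M-V/def2-TZVP//B3LYP-D3(BJ)/def2-SVP in the gas phase for the 3,5-difluorophenyl member, 43.9 kcal/mol, is higher than that for the 3-methoxyphenyl member, 42.7 kcal/mol. The blind forecast of 0.4 kcal/mol for the gap between the two barriers in electronic energy above the reactant at its lowest located minimum at ωB97M-V/def2-TZVP//B3LYP-D3(BJ)/def2-SVP in the gas phase came out 0.8 kcal/mol too small. For the one change on the outer ring, the barrier in electronic energy above the reactant at its lowest located minimum at ωB97M-V/def2-TZVP//B3LYP-D3(BJ)/def2-SVP in the gas phase of the 3-methoxyphenyl member lies 1.2 kcal/mol below that of the 3,5-difluorophenyl member.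

Now the transition states, member by member. The furan stands on C5. The bond to ask about next is C5-O2, and then S6-C9, the other bond that breaks. By bond order is meant the Wiberg bond order in the IAO basis, by charge the IAO charge, at B3LYP-D3(BJ)/def2-SVP. At the transition state of the 3-methoxyphenyl member, C5-O2 is further along than S6-C9. Turning to the other member, at the transition state of the 3,5-difluorophenyl member, C5-O2 is further along than S6-C9. The transition state is late in both members. Over the atoms of the reacting ring, the two members are about the same in the mean share of their change in bond order that the two breaking bonds have made, the charge on C5, the charge on S6, the charge on C9, the charge on O2 and the synchronicity, all at the transition state.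

The step ends with carbon dioxide free of the furan-bearing fragment, and there the reaction energy in electronic energy between the separate, relaxed molecules of the two sides at ωB97M-V/def2-TZVP//B3LYP-D3(BJ)/def2-SVP in the gas phase for the 3,5-difluorophenyl member, 22.2 kcal/mol, and that for the 3-methoxyphenyl member, 21.9 kcal/mol, are about the same. Returning to the barriers, the barrier in electronic energy above the reactant at its lowest located minimum at B3LYP-D3(BJ)/def2-SVP in the gas phase for the 3,5-difluorophenyl member, 35.4 kcal/mol, and that for the 3-methoxyphenyl member, 34.9 kcal/mol, are about the same.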